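`C[Si](C)(C)[C:1]([CH:5]=[CH2:2])=[CH2:6].N#C[C:7]#[CH:8]`

A trimethylsilyl group sits on C1 and a cyano group sits on C7 in the step `C[Si](C)(C)[C:1]([CH:5]=[CH2:2])=[CH2:6].N#C[C:7]#[CH:8]>>C[Si](C)(C)[C:1]1=[CH:5][CH2:2][C:7](C#N)=[CH:8][CH2:6]1`. C5, next to C1, bears one hydrogen, and C2 and C6 are the two methylene ends of the diene. C8, next to C7, bears one hydrogen.

Which end of the alkyne meets which end of the diene? As drawn, C2 meets C7, the carbon with the cyano group, and C6 meets C8. Two bonds form, C2-C7 and C6-C8, and they close a ring of six carbon atoms in the product.

What happens to the bonds already there? C5-C1 rises to a double bond, while C2-C5 and C1-C6 each drop to a single bond. C7-C8 is drawn triple on the left and double on the right.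

As drawn, from left to right, this step is a Diels-Alder reaction with an alkyne as the dienophile.

Where does the calculation start? The saddle point and the minima on both sides were optimised at B3LYP-D3(BJ)/def2-SVP, and at the saddle point the reacting atoms form a ring of six atoms. Every other level in this text is a single point on those structures.

How high does the saddle point stand, and what does the step come to from end to end? Unless the sentence names something else, read every energy as electronic energy at B3LYP-D3(BJ)/def2-SVP in the gas phase and every barrier as measured from the separated molecules. The climb from the two molecules to the saddle point comes out as an 11.5 kcal/mol barrier in electronic energy above the separated molecules at B3LYP-D3(BJ)/def2-SVP in the gas phase. For the step as a whole, the calculation yields a -70.0 kcal/mol reaction energy in electronic energy between the separate, relaxed molecules of the two sides at B3LYP-D3(BJ)/def2-SVP in the gas phase.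

Which level comes next, with the basis set kept? A single point on the saddle point and the minima yields a 9.7 kcal/mol barrier in electronic energy above the separated molecules at PBE0-D3(BJ)/def2-SVP//B3LYP-D3(BJ)/def2-SVP in the gas phase. The step as a whole comes to a -81.1 kcal/mol reaction energy in electronic energy between the separate, relaxed molecules of the two sides at PBE0-D3(BJ)/def2-SVP//B3LYP-D3(BJ)/def2-SVP in the gas phase. Going from B3LYP-D3(BJ)/def2-SVP to PBE0-D3(BJ)/def2-SVP//B3LYP-D3(BJ)/def2-SVP, in electronic energy in the gas phase, lowers the barrier, counted from the separated molecules, by 1.8 kcal/mol.

The next question takes the basis set in turn: which level remains, and what does it give? For the saddle point, this single point yields an 11.2 kcal/mol barrier in electronic energy above the separated molecules at PBE0-D3(BJ)/def2-TZVP//B3LYP-D3(BJ)/def2-SVP in the gas phase. From end to end, the step stands at a -75.7 kcal/mol reaction energy in electronic energy between the separate, relaxed molecules of the two sides at PBE0-D3(BJ)/def2-TZVP//B3LYP-D3(BJ)/def2-SVP in the gas phase. Going from B3LYP-D3(BJ)/def2-SVP to PBE0-D3(BJ)/def2-TZVP//B3LYP-D3(BJ)/def2-SVP, in electronic energy in the gas phase, moves the barrier, counted from the separated molecules, by 0.3 kcal/mol: the two values count as about the same. Outside that comparison, ωB97M-V/def2-TZVP, which benchmarks usually find more accurate, gives this step a barrier of 18.0 kcal/mol and a reaction energy of -70.0 kcal/mol on the same geometries.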